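What did the forecaster have in front of it? Only the drawn structures, the list of bonds that change, and the questions. The reactants are `O=C1NC1O` and `CCO`, the products `CC1(O)NC1O` and `C=O`. With labels the step is `OC1N[C:4]1=[O:9].[OH:8][CH2:6][CH3:3]>>OC1N[C:4]1([OH:9])[CH3:3].[O:8]=[CH2:6]`. No length, no bond order and no energy was available to it.

What can anyone read off these drawings? C3 is the methyl carbon of the alcohol, bonded to the methylene carbon C6, and C6 carries O8 with its hydrogen H8. C4 is the carbonyl carbon in a ring of three atoms, and O9 is its oxygen. In the product C3 sits on C4 and the former H8 sits on O9. C3-C4 forms and O9-H8 forms, while C6-C3 breaks and O8-H8 breaks. C6-O8 rises to a double bond, and C4-O9 drops to a single bond. The six reacting atoms, C3, C4, O9, H8, O8 and C6, make up a ring at the saddle point.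

How did the forecaster think about the height of the barrier? The forecaster pictured a transfer of the same shape as a hydride handed from an alcohol to a carbonyl group, with a saturated carbon as the migrating atom. It reasoned that a carbon atom should bridge two carbons much worse than a hydrogen does, because its valence orbitals are directional. The forecaster thought that the shift of the proton between the two oxygens would be easy but could not rescue the carbon migration. The forecaster judged that the carbonyl carbon of the small ring would help only slightly as the receiving atom. From this it expected a very high barrier.

How did it think about the place of the transition state? The forecaster assumed that the reaction should be close to thermoneutral. It concluded that the transition state should therefore be central.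

And the two carbon-carbon distances? The forecaster reasoned that the two partial bonds to the migrating methyl carbon would have to be long and weak. It expected both to be stretched by nearly the same amount, with the forming one guessed slightly longer than the breaking one.

Whose numbers come next, and of what kind are they?

The energies are electronic energies at B3LYP-D3/TZVP in the gas phase, each side as the set optimised it, each molecule on its own: the energies and the saddle point come from the RGD1 data set, which assigned the saddle point to this reaction with a trained classifier and reports no path followed from it at a DFT level. Ours are the bond orders (Wiberg, IAO basis) and the IAO charges, at B3LYP-D3(BJ)/def2-SVP on the set's geometries.

What does the saddle point look like around the migrating carbon? The calculation gives a C3-C4 distance of 2.19 Å at the transition state and a C6-C3 distance of 2.22 Å. In bond orders it gives C3-C4 with a bond order of 0.39 and C6-C3 with a bond order of 0.41. The methyl carbon carries -0.58 e on C3, and the carbonyl carbon carries 0.37 e on C4.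

Where does the hydrogen stand between the two oxygens? The calculation places it with an O8-H8 distance of 1.19 Å and an O9-H8 distance of 1.22 Å. On these two bonds: O8-H8 and O9-H8 are about equally far along at the transition state.

What of the two carbon-oxygen bonds? The calculation finds C6-O8 with a bond order of 1.46 at the transition state and C4-O9 with a bond order of 1.37.

How far has the whole set of bonds changed? By the calculation, on average the four forming and breaking bonds stand at 50% of their change in bond order.

How high does the saddle point lie? The calculation gives a 73.0 kcal/mol barrier above the separate reactants. Between the two sides it gives a 0.3 kcal/mol reaction energy. For the way back it gives a reverse barrier of 72.7 kcal/mol above the separate products.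

What became of each item of the forecast? On the place of the transition state: the blind forecast that the transition state would be central holds: the transition state is central. On the forming carbon-carbon bond: the blind forecast of 2.20 Å for C3-C4 at the transition state came out 0.01 Å too long, which counts as a hit. On the breaking carbon-carbon bond: the forecast of 2.15 Å for C6-C3 came out 0.07 Å too short, which counts as a hit. On the height: the blind forecast of 54.0 kcal/mol for the barrier came out 19.0 kcal/mol too low.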